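How far does the barrier of this step differ between two kinds of calculation, does the step go with its class, and what is to be allowed for on a next step of that class? In `C[C:8]#[N+:9][CH2-:5].C[C:1]#[C:3]c1ccccc1F>>C[C:8]1=[N:9][CH2:5][C:1](C)=[C:3]1c1ccccc1F`, a methyl group sits on C8, and the nitrogen N9 next to it bears the formal positive charge. N9 also carries the methylene end C5, which bears the formal negative charge. In the alkyne, C1 carries a methyl group and C3 an ortho-fluorophenyl group. The step drawn here, read from left to right, is a 1,3-dipolar cycloaddition of a nitrile ylide to an alkyne. Two bonds form. C8-C3 joins the methyl-bearing carbon of the ylide to the aryl-bearing carbon of the alkyne, and C5-C1 joins the methylene end to the methyl-bearing carbon of the alkyne. C3-C1 is drawn triple in the alkyne and double in the product. New in the product is a neutral five-membered ring of C8, N9, C5, C1 and C3, in which the carbon-nitrogen link of the ylide is drawn double and C5 remains a methylene group. Gas phase, electronic energies, barriers from the separated molecules; the geometries come from B3LYP-D3(BJ)/def2-SVP. 13.3 kcal/mol at B3LYP/def2-SVP, 5.2 kcal/mol at B3LYP-D3(BJ)/def2-SVP: this step's barrier moves by -8.1 kcal/mol between the two. Its class, 143 steps computed alike, has a median of -6.3 kcal/mol for that change, with eight of ten from -9.1 kcal/mol to -5.2 kcal/mol: this step lies inside that span. With the median of the class added, the barrier at B3LYP/def2-SVP met the one at B3LYP-D3(BJ)/def2-SVP within 2.8 kcal/mol in eight of ten or more of the counted steps; the same sum and allowance serve for a next step computed alike. 8.1 kcal/mol is this step's miss with nothing added, 1.8 kcal/mol its miss with the median added (13.3 kcal/mol gives 7.0 kcal/mol, against 5.2 kcal/mol at B3LYP-D3(BJ)/def2-SVP); the second is within the allowance. This step is itself among the 143 steps counted.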